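Notes to self on the ring-opening addition `CC[CH:1]=[O:9].N[C:3]1([NH2:7])C[CH2:8]1>>[H]/[N:7]=[C:3](/N)C[CH2:8][CH:1](CC)[OH:9]`. What sits where, as drawn: the aldehyde `CC[CH:1]=[O:9]` has an ethyl group and one hydrogen on the carbonyl carbon C1, with O9 doubly bonded to it. The other partner, `N[C:3]1([NH2:7])C[CH2:8]1`, is a three-membered carbon ring. C3 is the ring carbon that carries both amino groups, one of them being N7 with the hydrogen H7 on it. C8 is one of the two ring methylene carbons and is bonded to C3. In the product `[H]/[N:7]=[C:3](/N)C[CH2:8][CH:1]([OH:9])CC` the ring is gone, C8 is attached to C1, O9 carries the former H7, and N7 is doubly bonded to C3.

The bookkeeping, then. C8-C1 forms and H7-O9 forms. C3-C8 breaks and N7-H7 breaks. C3-N7 rises to a double bond and C1-O9 drops to a single bond. The reacting atoms C1, O9, H7, N7, C3 and C8 make up a ring of six atoms at the transition state.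

What would one expect from the structures alone? The forecaster reasoned that the two amino groups on C3 push electron density into the ring bond that has to go, so that its electron pair could move toward C1. It reasoned that the nucleophile is only a carbon-carbon single bond and that the aldehyde carries nothing to activate it, so the barrier should be on the high side. The forecaster pictured the new carbon-carbon bond starting off and building negative charge on O9. It thought that H7 would leave N7 only once O9 had become basic enough. The proton transfer was expected to fall beyond the saddle point, which would give two stages through one transition state. The forecaster judged that this transition state would be central.

Conventions before any numbers: by bond order is meant the Wiberg bond order in the IAO basis, and energies are given in electronic energy at B3LYP-D3(BJ)/def2-SVP in the gas phase, unless something else is named, and a barrier is counted from the complex of the two partners.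

Now walk the path from the reactant end. A good place to stop and look at the ring bond and at where H7 sits is this one: at 26% of the stretch of the path in which the bonds change the electronic energy at B3LYP-D3(BJ)/def2-SVP in the gas phase is 15.6 kcal/mol above the complex of the two partners, with C8-C1 at 2.47 Å (bond order 0.27), H7-O9 at 1.90 Å (0.06), C3-C8 at 2.07 Å (0.36), N7-H7 at 1.03 Å (0.84). Where is the top itself? In the calculation, the transition state lies at 32% of the stretch of the path in which the bonds change. For the height of the climb the calculation finds a 15.9 kcal/mol barrier in electronic energy above the complex of the two partners at B3LYP-D3(BJ)/def2-SVP in the gas phase. Single points on the same geometries give a 23.3 kcal/mol barrier in electronic energy above the complex of the two partners at ωB97M-V/def2-TZVP//B3LYP-D3(BJ)/def2-SVP in the gas phase. On the height, the blind forecast of 30.0 kcal/mol for the barrier in electronic energy above the complex of the two partners at B3LYP-D3(BJ)/def2-SVP in the gas phase came out 14.1 kcal/mol too high. As for where the saddle point sits: the blind forecast that the transition state would be central does not hold: judged by how far the bond changes have come, the transition state is early.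

Which bond moves when? For the two carbon-carbon bonds, along the path C8-C1 lags behind C3-C8. For the ring bond against the amino hydrogen's bond, along the path C3-C8 changes before N7-H7. And the two bonds to H7? Along the path N7-H7 and H7-O9 change together.

The next thing to look at is H7 itself, past the saddle point, and which heavy atom it is attached to there: at 74% of the stretch of the path in which the bonds change the electronic energy at B3LYP-D3(BJ)/def2-SVP in the gas phase is 10.9 kcal/mol below the complex of the two partners, with C8-C1 at 1.71 Å (bond order 0.93), H7-O9 at 1.00 Å (0.71), C3-C8 at 2.31 Å (0.03), N7-H7 at 1.62 Å (0.16).

That leaves two things to log. The blind forecast that the path would run in two stages holds: the path runs in two stages through a single transition state, with no minimum between them. Concerning the sequence of the new carbon-carbon bond and the new bond to H7, the forecast that C8-C1 would change before H7-O9 along the path has the bond orders leaning its way: they put C8-C1 ahead, though it does not lead by enough on every measure for a firm call.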